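Start with the groups. In `C/[CH:4]=[N:9]/C` a methyl group sits on N9 and another sits on C4, and these two atoms share a double bond. In `N/[CH:2]=[N:6]\O` an amino group sits on C2 and a hydroxyl group sits on N6, and these two atoms share a double bond as well. Drawn out, the reaction is `C/[N:9]=[CH:4]/C.N/[CH:2]=[N:6]\O>>C[N:9]1[C@H:2](N)[N:6](O)[C@H:4]1C`. C4-N6 forms and N9-C2 forms. C4-N9 drops to a single bond, and C2-N6 drops to a single bond as well. The product as drawn holds a ring of four atoms, two carbons and two nitrogens.

The forecaster reasoned that joining two double bonds in one concerted move would be orbital-forbidden. It reasoned that a single transition state would need a strongly polar route with one bond well ahead of the other. The forecaster thought that the amino group on C2 would push electron density onto N6. It expected N6 to attack C4 through its lone pair. N9 would then close onto C2, with C4-N6 changing before N9-C2. Both events should fall within one passage over a single saddle. The transition state should sit midway along the combined change of the bonds. The forecaster argued that polarity would relieve the forbidden character only in part, and that this would show in the height of the barrier.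

Now to the calculation. The level is B3LYP-D3(BJ)/def2-SVP in the gas phase and the energies are given in electronic energy, unless something else is named; a barrier is counted from the complex of the two partners. By bond order is meant the Wiberg bond order in the IAO basis.

Watch the distances C4-N6 and N9-C2. 1% into the stretch of the path in which the bonds change, the electronic energy at B3LYP-D3(BJ)/def2-SVP in the gas phase stands at 21.7 kcal/mol above the complex of the two partners; C4-N6 is 2.20 Å long (bond order 0.09), N9-C2 is 2.61 Å long (0.01).

How high is the top of the path? The calculation gives a barrier in electronic energy above the complex of the two partners at B3LYP-D3(BJ)/def2-SVP in the gas phase that comes to 53.0 kcal/mol. Beside it stands a barrier in electronic energy above the complex of the two partners at ωB97M-V/def2-TZVP//B3LYP-D3(BJ)/def2-SVP in the gas phase that comes to 53.1 kcal/mol. On the height of the climb, the blind forecast of 38.0 kcal/mol for the barrier in electronic energy above the complex of the two partners at B3LYP-D3(BJ)/def2-SVP in the gas phase came out 15.0 kcal/mol too low.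

Where along the path does the transition state lie? The transition state comes at 44% of the stretch of the path in which the bonds change. The blind forecast that the transition state would be central holds: judged by how far the bond changes have come, the transition state is central.

Do the bonds change in one sweep along the path? The forecast that the path would run in one stage holds: along the path the bonds change in one stage.

What of the sequence of C4-N6 and N9-C2? The forecast that C4-N6 would change before N9-C2 along the path has the numbers leaning for it: they put C4-N6 ahead, though not by enough on every measure for a firm call.

Past the saddle, look again at C4-N6 and N9-C2. 50% into the stretch of the path in which the bonds change, the electronic energy at B3LYP-D3(BJ)/def2-SVP in the gas phase stands at 51.2 kcal/mol above the complex of the two partners; C4-N6 is 1.65 Å long (bond order 0.74), N9-C2 is 2.22 Å long (0.36). At 50% of that stretch the path is not yet at its end: the energy there lies 39.1 kcal/mol above the minimum at the product end of the path. Last comes a reaction energy in electronic energy between the minima at the two ends of the path at B3LYP-D3(BJ)/def2-SVP in the gas phase that comes to 12.1 kcal/mol.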